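`[H]/N=[C:4]([O:2][C:6](=O)O)/[C:1](N)=N\[H]`

Trust the drawing and nothing else: what sits on the reacting atoms? C4 carries an imine nitrogen and the oxygen O2, and it is joined to C1. C1 bears an amino group and a second imine nitrogen. O2 links C4 to C6, and C6 is the carbon of a carboxyl group. The reaction as drawn is `[H]/N=[C:4]([O:2][C:6](=O)O)/[C:1](N)=N\[H]>>[H]/N=[C:1](/N)[C:6](=O)O.N=[C:4]=[O:2]`. Reading across the arrow, C6-C1 forms, C4-C1 breaks, C6-O2 breaks, and C4-O2 rises to a double bond. The reacting atoms C1, C4, O2 and C6 form a ring of four atoms at the transition state.

The forecaster argued that C6-O2 should be the weakest of the three changing bonds. The forecaster thought that C6 would then attach to C1, on the mistaken premise that the nitrogens around C1 should make that carbon electron-rich; an amidine carbon is in fact electron-poor. The forecaster judged that C4-C1 should go only as C4 relaxed toward the linear isocyanate, so that C6-C1 would change before C4-C1. The forecaster concluded that this sequence would make a path of two stages. The forecaster judged the barrier from the four-membered ring and the carbon-carbon bond to be broken. It expected the saddle point to sit around the middle of the path.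

Each of these claims needs testing. For the numbers that come, unless something else is named, an energy here is an electronic energy at B3LYP-D3(BJ)/def2-SVP in the gas phase, and a barrier is counted from the minimum at the reactant end of the path. By bond order is meant the Wiberg bond order in the IAO basis.

Where do C6-C1, C4-C1 and C6-O2 stand close to the saddle point? 50% into the stretch of the path in which the bonds change, the electronic energy at B3LYP-D3(BJ)/def2-SVP in the gas phase stands at 87.7 kcal/mol above the minimum at the reactant end of the path; C6-C1 is 1.87 Å long (bond order 0.46), C4-C1 is 1.98 Å long (0.37), C6-O2 is 1.64 Å long (0.53). Where exactly is the transition state? The transition state lies at 51% of the stretch of the path in which the bonds change. The blind forecast that the transition state would be central holds: judged by how far the bond changes have come at the transition state, 55% on average (under 40% early, over 60% late), the transition state is central; the per cent of the stretch says where it lies on the way, which is another measure. At C6 itself, is the incoming bond or the outgoing one further along at the saddle point? At the transition state, C6-C1 and C6-O2 are about equally far along.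

How high is that saddle point? The calculation gives a barrier of 91.2 kcal/mol in electronic energy above the minimum at the reactant end of the path at ωB97M-V/def2-TZVP//B3LYP-D3(BJ)/def2-SVP in the gas phase, and beside it stands a barrier of 87.8 kcal/mol in electronic energy above the minimum at the reactant end of the path at B3LYP-D3(BJ)/def2-SVP in the gas phase. The blind forecast of 40.0 kcal/mol for the barrier in electronic energy above the minimum at the reactant end of the path at B3LYP-D3(BJ)/def2-SVP in the gas phase was 47.8 kcal/mol too low.

Where along the stretch does each bond pass the midpoint of its change? C6-C1 reaches half of its change at 50% of the stretch of the path in which the bonds change, C4-C1 reaches half of its change at 44% of that stretch, and C6-O2 reaches half of its change at 52% of that stretch. As to the sequence, the blind forecast that C6-C1 would change before C4-C1 along the path has the numbers leaning against it: they put C4-C1 ahead, though not by enough on every measure for a firm call. How many stages does the path run in? The forecast that the path would run in two stages does not hold: the path runs in one stage.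

And what of the same three bonds on the far side of the saddle point? 75% into the stretch of the path in which the bonds change, the electronic energy at B3LYP-D3(BJ)/def2-SVP in the gas phase stands at 60.9 kcal/mol above the minimum at the reactant end of the path; C6-C1 is 1.68 Å long (bond order 0.80), C4-C1 is 2.23 Å long (0.07), C6-O2 is 1.84 Å long (0.22). At 75% of that stretch the path is not yet at its end: the energy there lies 69.0 kcal/mol above the minimum at the product end of the path. The calculation gives a reaction energy of -8.1 kcal/mol in electronic energy between the minima at the two ends of the path at B3LYP-D3(BJ)/def2-SVP in the gas phase.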